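How does this ring get made, and what does the path from the two partners to it look like?

Let us start at the reactant end, with the two molecules as drawn and the whole change in one line: `N#CC[C:6]#[N+:9][S-:8].CC[C:5](C=O)=[CH2:3]>>CC[C@:5]1(C=O)[C:6](CC#N)=[N:9][S:8][CH2:3]1`. The step drawn here, read from left to right, is a 1,3-dipolar cycloaddition of a nitrile sulfide to an alkene.

Read the left side atom by atom. In the nitrile sulfide, C6 carries a methylene with a cyano group on it, and a triple bond joins C6 to N9. N9 bears a formal positive charge and is bonded to S8, which bears a formal negative charge and ends the chain. In the alkene, C5 bears an ethyl group and a formyl group, and a double bond links C5 to C3, a methylene end.

Now the right side. The product holds a five-membered ring. Walk round it and you meet C5, C6, N9, S8 and C3, then C5 again. Two bonds form: C6-C5 and S8-C3. C5-C3 drops to a single bond. C6-N9, drawn triple on the left, is drawn double on the right. The ethyl and formyl groups stay on C5, which now has four carbon neighbours, and the methylene with its cyano group stays on C6.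

So the drawing leaves some questions open. How high is the barrier between the two ends? Where along the path does the transition state lie? And do C6-C5 and S8-C3 change together or one after the other? To answer them we follow the path from the reactant end, and we need to agree on our terms. Throughout, energies are given in electronic energy at B3LYP-D3(BJ)/def2-SVP in the gas phase, unless something else is named, and a barrier is counted from the complex of the two partners. Also, charges are IAO charges and bond orders are Wiberg bond orders in the IAO basis.

The part of the path to watch is the stretch in which the bonds change, and in it the two gaps: the one between C6 and C5, and the one between S8 and C3. Take a point on the way up. 25% into the stretch of the path in which the bonds change, the electronic energy at B3LYP-D3(BJ)/def2-SVP in the gas phase stands at 6.6 kcal/mol above the complex of the two partners; C6-C5 is 2.54 Å long (bond order 0.10), S8-C3 is 2.68 Å long (0.22).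

Next, look for the top of the climb. The transition state lies at 41% of the stretch of the path in which the bonds change. That saddle point has a barrier of 8.1 kcal/mol in electronic energy above the complex of the two partners at B3LYP-D3(BJ)/def2-SVP in the gas phase. Beside it stands a barrier of 9.8 kcal/mol in electronic energy above the complex of the two partners at ωB97M-V/def2-TZVP//B3LYP-D3(BJ)/def2-SVP in the gas phase. How does that place on the path read against the bond changes? Judged by how far the bond changes have come, the transition state is early. And how many stages does the path have? The path has a single stage.

Now the two new bonds, each on its own. S8-C3 is half changed at 52% of the stretch of the path in which the bonds change, and C6-C5 is half changed at 60% of that stretch.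

For one more look, stay with the same two pairs of atoms, in the closing part of that stretch. 99% into the stretch of the path in which the bonds change, the electronic energy at B3LYP-D3(BJ)/def2-SVP in the gas phase stands at 25.0 kcal/mol below the complex of the two partners; C6-C5 is 1.62 Å long (bond order 0.89), S8-C3 is 2.00 Å long (0.92). At 99% of that stretch the path is not yet at its end: the energy there lies 7.7 kcal/mol above the minimum at the product end of the path. The step has a reaction energy in electronic energy between the minima at the two ends of the path at B3LYP-D3(BJ)/def2-SVP in the gas phase that comes to -32.7 kcal/mol. For steps of this kind the more reliable ωB97M-V/def2-TZVP puts the reaction energy about 10 kcal/mol lower than B3LYP-D3(BJ)/def2-SVP does, which would make it about -43 kcal/mol for this step.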